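`C[O:5][CH2:9][C@@:1](C)(O)[NH:4]N`

A: C1 carries a methyl group, a hydroxyl group and N4 of the hydrazino group. Next to it sits C9, a methylene carbon bearing O5 of the methoxy group.
B: And the step as drawn?
A: The step runs `C[O:5][CH2:9][C@@:1](C)(O)[NH:4]N>>C[O:5][C@@:1](C)(O)[CH2:9][NH:4]N`.
B: Which bonds change?
A: C9-N4 forms and C1-O5 forms, while C9-O5 breaks and C1-N4 breaks. C1, C9, N4 and O5 make up a ring of four atoms at the transition state.
B: What would one expect from the structures alone?
A: The forecaster reasoned that an exchange through a four-membered array would be costly, and it guessed a value for the barrier. The hydroxyl on C1 should push electron density toward the site that N4 leaves, so C1-N4 should stretch first. O5 would then bridge toward C1 with C9-O5 still largely intact.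
B: And the sequence at the oxygen?
A: The forecaster concluded that C1-O5 would change ahead of C9-O5.
B: What shape of path would go with that?
A: The forecaster pictured two stages: nitrogen loss with oxygen bridging, then bridge opening with nitrogen recapture. The transition state should be central on the path.
B: Now the calculation. On what footing do its numbers stand?
A: What follows is electronic energy at B3LYP-D3(BJ)/def2-SVP in the gas phase wherever nothing else is named, with each barrier counted from the minimum at the reactant end of the path. The bond orders are of Wiberg's kind, in the IAO basis.
B: Take O5 and N4, each between C1 and C9. Where do they stand partway along?
A: 23% into the stretch of the path in which the bonds change, the electronic energy at B3LYP-D3(BJ)/def2-SVP in the gas phase stands at 64.8 kcal/mol above the minimum at the reactant end of the path; C9-N4 is 1.90 Å long (bond order 0.30), C1-O5 is 2.47 Å long (0.01), C9-O5 is 1.89 Å long (0.57), C1-N4 is 1.61 Å long (0.79).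
B: Where does the transition state lie?
A: The transition state comes at 44% of the stretch of the path in which the bonds change. As to its position, the blind forecast that the transition state would be central holds: the four forming and breaking bonds have made 50% of their change in bond order at the transition state, on average: by that measure (under 40% early, over 60% late) it is central; where it lies on the way, in per cent of the stretch, is another measure.
B: How high does that saddle stand?
A: The climb comes out as a barrier of 85.1 kcal/mol in electronic energy above the minimum at the reactant end of the path at ωB97M-V/def2-TZVP//B3LYP-D3(BJ)/def2-SVP in the gas phase. Beside it stands a barrier of 83.6 kcal/mol in electronic energy above the minimum at the reactant end of the path at B3LYP-D3(BJ)/def2-SVP in the gas phase. The blind forecast of 42.0 kcal/mol for the barrier in electronic energy above the minimum at the reactant end of the path at B3LYP-D3(BJ)/def2-SVP in the gas phase was 41.6 kcal/mol too low.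
B: Do the four bonds change together or one after the other?
A: C9-O5 reaches half of its change at 27% of the stretch of the path in which the bonds change, and C9-N4 reaches half of its change at 35% of that stretch. C1-N4 reaches half of its change at 46% of that stretch, and C1-O5 reaches half of its change at 73% of that stretch. The guess that C1-N4 would stretch first does not hold: C9-O5 breaks ahead of it. For the pair of bonds at the oxygen, the blind forecast that C1-O5 would change before C9-O5 along the path does not hold: along the path C1-O5 lags behind C9-O5.
B: And the shape of the path?
A: The forecast that the path would run in two stages does not hold: the path runs in one stage.
B: Where do C1-O5 and C1-N4 stand toward the far side of the stretch?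
A: 97% into the stretch of the path in which the bonds change, the electronic energy at B3LYP-D3(BJ)/def2-SVP in the gas phase stands at 27.0 kcal/mol above the minimum at the reactant end of the path; C9-N4 is 1.44 Å long (bond order 1.00), C1-O5 is 1.74 Å long (0.74), C9-O5 is 2.39 Å long (0.02), C1-N4 is 2.36 Å long (0.03). At 97% of that stretch the path is not yet at its end: the energy there lies 29.2 kcal/mol above the minimum at the product end of the path. The calculation closes on a -2.2 kcal/mol reaction energy in electronic energy between the minima at the two ends of the path at B3LYP-D3(BJ)/def2-SVP in the gas phase.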